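I start with what the two paths share. The same two molecules go in: `C[N-:5][N+:9]#[C:1]c1ccc([N+](=O)[O-])cc1` and `OC[C:8]#[CH:3]`. In the molecule with the nitro group, N5 bears the methyl group and the negative charge. N9 bears the positive charge and is triple-bonded to C1, and C1 carries the ring with the nitro group. In the other molecule, C8 and C3 share a triple bond. C8 carries the hydroxymethyl group and C3 carries a hydrogen. I fix the common plan now. Each path joins C1 to one end of that triple bond and N5 to the other end. Each path gives a product with a five-membered ring. The nitrogen-nitrogen link stays in place on both paths.

Now the fork. It comes down to a single choice: which end of the triple bond meets C1? The substituted carbon at carbon path is drawn as `C[N-:5][N+:9]#[C:1]c1ccc([N+](=O)[O-])cc1.OC[C:8]#[CH:3]>>C[n:5]1[n:9][c:1](-c2ccc([N+](=O)[O-])cc2)[c:8](CO)[cH:3]1`. There C1-C8 forms and N5-C3 forms. The hydroxymethyl group ends up on the ring carbon joined to C1. The substituted carbon at nitrogen path is drawn as `C[N-:5][N+:9]#[C:1]c1ccc([N+](=O)[O-])cc1.OC[C:8]#[CH:3]>>C[n:5]1[n:9][c:1](-c2ccc([N+](=O)[O-])cc2)[cH:3][c:8]1CO`. There C1-C3 forms and N5-C8 forms. The hydroxymethyl group ends up on the ring carbon joined to N5. Those are the two products, and I keep them apart by that one position.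

I have three open questions. What do the new bonds look like at each transition state? How high is the barrier on each path? What sets the two transition states apart?

I take the substituted carbon at carbon path. Its optimised saddle point has 2.37 Å for C1-C8 and 2.35 Å for N5-C3 at the transition state of the substituted carbon at carbon path. I want a measure of bond change as well as distance, and the bond orders are of Wiberg's kind, in the IAO basis, at B3LYP-D3(BJ)/def2-SVP. For this pair of bonds, N5-C3 and C1-C8 are about equally far along at the transition state of the substituted carbon at carbon path.

I turn to the substituted carbon at nitrogen path. The same atoms of the nitro-bearing molecule now meet the opposite ends of the triple bond. Its saddle point has 2.24 Å for C1-C3 and 2.60 Å for N5-C8 at the transition state of the substituted carbon at nitrogen path.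

That gives me both geometries. Next I need the heights, measured from one common zero. The convention is this: unless something else is named, an energy here is an electronic energy at ωB97M-V/def2-TZVP on geometries from B3LYP-D3(BJ)/def2-SVP in the gas phase and a barrier is counted from the separated molecules. Both barriers now go side by side: from the substituted carbon at carbon path to the substituted carbon at nitrogen path the barrier in electronic energy above the separated molecules at ωB97M-V/def2-TZVP//B3LYP-D3(BJ)/def2-SVP in the gas phase goes down by 3.0 kcal/mol, from 5.4 kcal/mol to 2.4 kcal/mol. With both heights in hand, the substituted carbon at nitrogen path is favoured over the substituted carbon at carbon path, of the paths computed.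

I move to the third question and take it in parts. Where on its path does each transition state stand? In the calculation, the transition state is early in both paths. How much bond change has been made at each one? Here the mean share of their change in bond order that the two forming bonds have made at the transition state of the substituted carbon at carbon path, 16%, and that at the transition state of the substituted carbon at nitrogen path, 16%, are about the same. I say no more on that. How evenly do the two new bonds of a path share that change? The computed comparison is plain: the synchronicity at the transition state of the substituted carbon at nitrogen path, 0.76, is smaller than that at the transition state of the substituted carbon at carbon path, 0.98.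

Now the products. The reaction energy in electronic energy between the separate, relaxed molecules of the two sides at ωB97M-V/def2-TZVP//B3LYP-D3(BJ)/def2-SVP in the gas phase on the substituted carbon at carbon path, -118.8 kcal/mol, is higher than that on the substituted carbon at nitrogen path, -119.9 kcal/mol.

One last look at the barriers, on the energies of the geometry's own method. The barrier in electronic energy above the separated molecules at B3LYP-D3(BJ)/def2-SVP in the gas phase on the substituted carbon at carbon path, 3.7 kcal/mol, is higher than that on the substituted carbon at nitrogen path, -2.2 kcal/mol.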